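I start with what is drawn. The diene is `[CH2:8]=[CH:2]/[CH:1]=[CH:3]\OC`. Its methoxy group sits on the terminal carbon C3, and the other terminus, C8, is a plain methylene end. The partner is `[CH:7]#[C:9]C#N`. Its cyano group sits on C9, and C7 carries only a hydrogen. I join the ends. C8-C7 forms and C3-C9 forms. Inside the diene, C2-C1 rises to a double bond while C8-C2 and C1-C3 drop to single bonds, and in the partner, the C7-C9 triple bond drops to a double bond. That gives `CO[C@@H]1C=CCC=C1C#N`, a six-membered ring with the methoxy carbon next to the cyano-bearing carbon.

How high is the climb? The forecaster reasoned that the methoxy group pushes electron density toward C8 and that the cyano group makes C7 the electrophilic end. It reasoned that this pairing should stabilise the transition state. It thought that the cis placement of the methoxy group would cost a small amount of energy. It also expected an alkyne to be the poorer partner beside a comparably activated alkene. For the reaction energy, the forecaster argued that two pi bonds would become two sigma bonds, and it expected a strongly exothermic step.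

Now I need a convention: the level is ωB97M-V/def2-TZVP//B3LYP-D3(BJ)/def2-SVP in the gas phase and the energies are given in electronic energy, unless something else is named; a barrier is counted from the separated molecules. At the saddle point, whose reacting atoms form a ring of six atoms, I get a 19.5 kcal/mol barrier in electronic energy above the separated molecules at ωB97M-V/def2-TZVP//B3LYP-D3(BJ)/def2-SVP in the gas phase. On the barrier, the blind forecast of 21.0 kcal/mol for the barrier in electronic energy above the separated molecules at ωB97M-V/def2-TZVP//B3LYP-D3(BJ)/def2-SVP in the gas phase came out 1.5 kcal/mol too high, which counts as a hit. The blind forecast of -48.0 kcal/mol for the reaction energy in electronic energy between the separate, relaxed molecules of the two sides at ωB97M-V/def2-TZVP//B3LYP-D3(BJ)/def2-SVP in the gas phase came out 15.6 kcal/mol too high.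

I move through the kinds of energy one at a time. Zero-point energy is my next stop: going from electronic energy to electronic energy with zero-point energy at B3LYP-D3(BJ)/def2-SVP in the gas phase raises the barrier, counted from the separated molecules, by 1.4 kcal/mol. The enthalpy of activation is the enthalpy of the saddle point minus that of the starting molecules, thermal terms included. For it, going from electronic energy to enthalpy at B3LYP-D3(BJ)/def2-SVP in the gas phase moves the barrier, counted from the separated molecules, by 0.4 kcal/mol, which counts as about the same. Then free energy: going from electronic energy to free energy (harmonic, 1 atm) at B3LYP-D3(BJ)/def2-SVP in the gas phase raises the barrier, counted from the separated molecules, by 13.2 kcal/mol. This leaves me with a 32.8 kcal/mol barrier in free energy (harmonic, 1 atm) above the separated molecules at ωB97M-V/def2-TZVP//B3LYP-D3(BJ)/def2-SVP in the gas phase. With the low modes treated separately, the calculation has a 32.7 kcal/mol barrier in free energy (low modes after Grimme, 1 atm) above the separated molecules at ωB97M-V/def2-TZVP//B3LYP-D3(BJ)/def2-SVP in the gas phase. I change the standard state and end at a 30.8 kcal/mol barrier in free energy (low modes after Grimme, 1 M) above the separated molecules at ωB97M-V/def2-TZVP//B3LYP-D3(BJ)/def2-SVP in the gas phase.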